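A: The forecaster saw the two structures, the bonds that change, the level and the medium. It saw nothing of the calculation: no energy, no distance, no bond order.

B: Then start where it started. What is drawn?

A: The step as drawn is `CO/[CH:9]=[CH:1]/[CH2:2][B:8](Cl)Cl>>CO[C@@H:9]([CH:1]=[CH2:2])[B:8](Cl)Cl`. The step drawn here, read from left to right, is a 1,3-borotropic shift of an allylboron compound.

B: Read it for me atom by atom.

A: In the reactant, B8 carries two chlorines and is bonded to the methylene carbon C2. C2 is joined to C1, and C1 is doubly bonded to C9, which bears the methoxy group. B8-C2 breaks and B8-C9 forms. C1-C9 drops to a single bond and C2-C1 rises to a double bond.

B: What picture did the forecaster build from that?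

A: The forecaster pictured boron partly bonded to both C2 and C9 at the transition state. It reasoned that the empty p orbital on boron would accept electron density from the alkene. It assumed that the old carbon-boron bond would be released into the new alkene.

B: And the barrier?

A: The forecaster argued that the two chlorines would raise the Lewis acidity of boron and lower the barrier. It reasoned that the methoxy group on C9 should push density toward C1 and help the early bonding.

B: What about the lengths of the two changing bonds?

A: The forecaster expected both contacts to be stretched yet unbroken. It reasoned that B8-C9 would be the longer of the two since C9 should still be doubly bonded at that point.

B: And the overall look of the transition state?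

A: The forecaster concluded that the transition state should be central. It reasoned that the two partial bonds would have similar lengths and that the double bond would be partly migrated.

B: Let us turn to the energies. What is the reference?

A: Barriers are counted from the minimum at the reactant end of the path; unless something else is named they are given in free energy (harmonic, 1 M), in the gas phase, at ωB97M-V/def2-TZVP//B3LYP-D3(BJ)/def2-SVP.

B: How high is the climb?

A: The calculation gives a barrier of 32.0 kcal/mol in free energy (harmonic, 1 M) above the minimum at the reactant end of the path at ωB97M-V/def2-TZVP//B3LYP-D3(BJ)/def2-SVP in the gas phase. The blind forecast of 12.0 kcal/mol for the barrier in free energy (harmonic, 1 M) above the minimum at the reactant end of the path at ωB97M-V/def2-TZVP//B3LYP-D3(BJ)/def2-SVP in the gas phase lies 20.0 kcal/mol under the calculated value.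

B: And the product side?

A: Next comes an 11.4 kcal/mol reaction energy in free energy (harmonic, 1 M) between the minima at the two ends of the path at ωB97M-V/def2-TZVP//B3LYP-D3(BJ)/def2-SVP in the gas phase.

B: What shape has the path?

A: The path has a single stage, and the transition state has a single imaginary frequency of 415i cm-1.

B: Take the bond that breaks.

A: The optimised structures have B8-C2 measuring 1.56 Å at the reactant end of the path and B8-C2 measuring 1.98 Å at the transition state. The forecast of 2.15 Å for B8-C2 is 0.17 Å longer than the calculated value.

B: And the bond that forms?

A: The computed geometries show B8-C9 measuring 1.59 Å at the product end of the path and B8-C9 measuring 1.71 Å at the transition state. The forecast of 2.25 Å for B8-C9 is 0.54 Å longer than the calculated value.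

B: How far have the bonds come at the saddle point?

A: By bond order is meant the Wiberg bond order in the IAO basis, by charge the IAO charge, at B3LYP-D3(BJ)/def2-SVP. The transition state shows B8-C9 with a bond order of 0.69 at the transition state and B8-C2 with a bond order of 0.48. The carbon chain shows C2-C1 with a bond order of 1.38 and C1-C9 with a bond order of 1.12. B8-C9 stands at 72% of its change in bond order, and B8-C2 stands at 53% of its change in bond order. The two forming and breaking bonds have made 62% of their change in bond order on average.

B: So what is the look of the transition state?

A: The blind forecast that the transition state would be central does not hold: this is a late transition state.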